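What the forecaster could see was limited to the structures, the bonds that change, the level, the medium and the question asked. It could see no number of the calculation. The reaction as drawn is `c1c(cccc1-c1cccc(c1)-n1c(c(cn1)[C@@:4](OCC(F)(F)F)([O-:10])[NH+:6]1CCCC1)C1CCCC1)C(N(C)C)=O.c1c[c:9](=[O:1])[nH:7]cc1>>FC(F)(CO[C@:4](c1c(C2CCCC2)n(-c2cccc(-c3cccc(c3)C(N(C)C)=O)c2)nc1)([OH:10])[N:6]1CCCC1)F.[OH:1][c:9]1[n:7]cccc1`.

The change drawn is a proton relay through 2-pyridone which converts a zwitterionic tetrahedral adduct into the neutral one.

On the left, C4 carries O10 with a formal negative charge, the trifluoroethoxy oxygen, and N6, a ring nitrogen that bears H6 and a formal positive charge. The pyridone carries H7 on N7 and O1 on C9. On the right, the former H7 sits on O10 and the former H6 sits on O1, and the formal charges are gone. The bonds O10-H7 and H6-O1 form, while N6-H6 and N7-H7 break.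

The forecaster reasoned that in the gas phase nothing would screen the charges on O10 and N6. It concluded that removing them should be strongly downhill. The forecaster expected both protons to be strongly engaged with their acceptors in the reactant, so that the heavy atoms would need very little reorganisation. The forecaster inferred its barrier from these points. The forecaster argued that the strongly basic alkoxide O10 would pull hard on H7, and that this would clearly stretch N7-H7 in the transition state. It expected the negative charge developing on the pyridone to draw H6 towards O1. It expected H6 to stay attached to N6, with H6-O1 a short contact.

The neural network potential OrbMol v2 produced the energies and structures.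

In what follows, counting starts at the path's first minimum, with gas-phase free energy (298 K and 1 atm, Grimme's treatment of low modes); in that minimum the molecules form a single complex.

The calculation assigns the step a reaction energy of -1.2 kcal/mol from the first minimum to the last, the products lying together as one complex. At this level and between these minima, it finds the step less downhill than forecast. For the saddle point it arrives at a 1.5 kcal/mol barrier. The blind guess of 2.5 kcal/mol for the barrier proved 1.0 kcal/mol too high. The barrier starts from a single arrangement and conformer of the partners, and a lower one is not ruled out.

Of the bonds to the two protons, the reactant has N7-H7 at 1.05 Å at the reactant end of the path and N6-H6 measuring 1.04 Å at the path's reactant end. The saddle point shows N7-H7 at 1.35 Å at the saddle point. The guess of 1.25 Å for N7-H7 proved 0.10 Å too short.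

The other bond to that proton has O10-H7 of length 1.15 Å in the transition state, and the product has O10-H7 at 0.99 Å at the end of the path.

GFN2-xTB supplied the bond orders, of Wiberg's kind. Around H7 they give N7-H7 with a bond order of 0.35 in the transition state and O10-H7 with a bond order of 0.51. Around H6 the values are N6-H6 with a bond order of 0.66 and H6-O1 with a bond order of 0.23. The two carbon-oxygen bonds come in at C4-O10 with a bond order of 1.11 and O1-C9 with a bond order of 1.38.

Turning to the distances around the other proton, N6-H6 at the saddle, 1.12 Å, is shorter than N7-H7, 1.35 Å. The product has an H6-O1 length of 1.01 Å at the path's product end. Its counterpart at the transition state is H6-O1 measuring 1.43 Å in the transition state. The guess of 1.45 Å for H6-O1 proved 0.02 Å too long. The potential was trained to match ωB97M-V/def2-TZVPD. To match DFT on similar steps, the energy of the saddle point was lowered by three tenths of a kcal/mol.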